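`CC(=O)OC[C:4]1=[CH:3][C@H:5](C)[S:8](=O)(=O)[CH2:1]1>>CC(=O)OC[C:4](/[CH:3]=[CH:5]/C)=[CH2:1].O=[S:8]=O`

`C[C@@H:5]1[CH:3]=[C:4](c2ncco2)[CH2:1][S:8]1(=O)=O>>C/[CH:5]=[CH:3]/[C:4](c1ncco1)=[CH2:1].O=[S:8]=O`

The two reactions drawn here belong to one class: read from left to right, each is a cheletropic loss of sulfur dioxide from a 3-sulfolene to a diene.

What stays the same in both reactions is the ring and the set of bonds that change. In the acetoxymethyl member and the oxazol-2-yl member alike, the reactant is a five-membered cyclic sulfone with one ring double bond and one methyl group. The sulfur S8, bearing two oxygens, is bonded to C1, a methylene carbon, and to C5, the stereocentre that carries the methyl group; C3 and C4 share the double bond. C5-S8 and C1-S8 break in the same step. C5-C3 rises to a double bond, C4-C1 rises to a double bond, and C3-C4 drops to a single bond. The products are sulfur dioxide, which holds S8 and its two oxygens, and an open-chain diene with C1 as its terminal methylene. One group differs, the group on C4. In the acetoxymethyl member it is a methylene carbon carrying the oxygen of an acetate ester; in the oxazol-2-yl member it is an oxazole ring, bound through the carbon between its nitrogen and its oxygen. C4 has no bond to S8 and stands next to C1, whose bond to S8 breaks.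

The geometries come from B3LYP-D3(BJ)/def2-SVP for both levels; two barriers that lie 1.0 kcal/mol or less apart count as too close to call; the numbers compared are electronic energies in the gas phase; for either member a barrier is the height above the reactant at its lowest located minimum. At B3LYP-D3(BJ)/def2-SVP one finds a barrier of 16.2 kcal/mol for the acetoxymethyl member and of 19.3 kcal/mol for the oxazol-2-yl member, a gap of 3.1 kcal/mol with the acetoxymethyl member as the lower. The acetoxymethyl member's barrier stands at 22.2 kcal/mol and the oxazol-2-yl member's at 23.2 kcal/mol at B3LYP-D3(BJ)/def2-TZVP; with 1.0 kcal/mol between the two, the barriers are too close to call. The change from B3LYP-D3(BJ)/def2-SVP to B3LYP-D3(BJ)/def2-TZVP moves the acetoxymethyl member's barrier by +6.0 kcal/mol and the oxazol-2-yl member's by +3.9 kcal/mol: the gap (the oxazol-2-yl member's barrier less the acetoxymethyl member's) goes from +3.1 kcal/mol to +1.0 kcal/mol and so moves by 2.1 kcal/mol. Taking the counted pairs of the class together, 438 pairs of 294 reactions, a barrier's move has a median size of 4.9 kcal/mol, a gap's move one of 0.5 kcal/mol, and eight of ten gaps move by no more than 1.2 kcal/mol; of the 266 pairs whose gap is called at B3LYP-D3(BJ)/def2-SVP, the order at B3LYP-D3(BJ)/def2-TZVP is the same in 223, the reverse in none and too close to call in 43; this pair is one of those counted. Turning to a further pair of the class, the estimate of the gap at B3LYP-D3(BJ)/def2-TZVP is the gap at B3LYP-D3(BJ)/def2-SVP, to within 1.2 kcal/mol in eight cases of ten; the barriers themselves move at least twice as far: 4.9 kcal/mol in the median against 0.5 kcal/mol; these numbers leave aside how near either level comes to the truth. Here the gap moves by 2.1 kcal/mol, which is beyond the allowance of 1.2 kcal/mol; the pair's order, called at B3LYP-D3(BJ)/def2-SVP, comes too close to call at B3LYP-D3(BJ)/def2-TZVP.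

How often such an estimate holds was counted on some computed cases of the class; for further cases it may hold less often.

With the geometries unchanged, a better level, ωB97M-V/def2-TZVP, gives barriers of 30.7 kcal/mol for the acetoxymethyl member and 32.9 kcal/mol for the oxazol-2-yl member. By those values the acetoxymethyl member has the lower barrier.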